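We start at the reactant end of the path, with the ring closed and every bond as drawn. Here is the whole step on the board: `CC(=O)O[C@@H:1]1[O:2][CH:6]=[C:3]1C>>CC(=O)O/[CH:1]=[C:3](\C)[CH:6]=[O:2]`. Let us read the left side atom by atom. The ring has four atoms: C1, O2, C6 and C3. Walking around it, we meet O2-C1, O2-C6, C6-C3 and C3-C1. Three of these are single bonds as drawn, and C6-C3 is the ring's double bond. C1 carries a hydrogen and the acetoxy group, attached through its ester oxygen. C3 carries the methyl group, and C6 carries a hydrogen.

Now the right side. The ring is gone, and we have an open chain. The acetoxy group stays on C1 and the methyl group stays on C3. C6 keeps its hydrogen and now holds O2 as an aldehyde.

The step drawn here, read from left to right, is a four-electron ring opening of a 2H-oxete.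

Comparing the two sides, we can write the changes on the board. O2-C1 breaks, and that is the one bond lost. O2-C6 rises to a double bond, C3-C1 rises to a double bond, and C6-C3 drops to a single bond.

How long does O2-C1 get along the way, and what energy goes with each length? Unless something else is named, an energy here is an electronic energy at B3LYP-D3(BJ)/def2-SVP in the gas phase, and a barrier is counted from the minimum at the reactant end of the path. By bond order is meant the Wiberg bond order in the IAO basis.

Our eye goes to O2-C1. In the calculation, 4% into the stretch of the path in which the bonds change, the electronic energy at B3LYP-D3(BJ)/def2-SVP in the gas phase stands at 6.2 kcal/mol above the minimum at the reactant end of the path; O2-C1 is 1.58 Å long (bond order 0.83).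

Where does the transition state lie? The transition state comes at 50% of the stretch of the path in which the bonds change, and judged by how far the bond changes have come, the transition state is central.

And where does the O2-C1 bond reach the middle of its change? O2-C1 is half changed at 50% of the stretch of the path in which the bonds change.

How high is the pass between the ring and the chain? The calculation gives a barrier in electronic energy above the minimum at the reactant end of the path at B3LYP-D3(BJ)/def2-SVP in the gas phase that comes to 18.0 kcal/mol. Beside it stands a barrier in electronic energy above the minimum at the reactant end of the path at ωB97M-V/def2-TZVP//B3LYP-D3(BJ)/def2-SVP in the gas phase that comes to 21.5 kcal/mol.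

How many stages does the path have? The path has a single stage.

We go back to the atoms O2 and C1 once more, now on the far side of the pass. Along the computed path, 97% into the stretch of the path in which the bonds change, the electronic energy at B3LYP-D3(BJ)/def2-SVP in the gas phase stands at 3.0 kcal/mol above the minimum at the reactant end of the path; O2-C1 is 2.31 Å long (bond order 0.12). The point at 97% of that stretch is not the path's end: its energy stands 31.1 kcal/mol above the minimum at the product end of the path. The step carries a reaction energy of -28.1 kcal/mol in electronic energy between the minima at the two ends of the path at B3LYP-D3(BJ)/def2-SVP in the gas phase.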